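What can be read off the drawing before any number is asked for? The reactant `C[C:3](=O)[CH2:1][C@H:9]1C[NH:7]1` is a three-membered ring of two carbons and the nitrogen N7, which carries one hydrogen. The ring carbon C9 bears a methylene group, C1, and C1 is bonded to the carbonyl carbon C3 of an acetyl group, which also holds an oxygen and a methyl group. The product `C[C:3](=O)[NH:7]C[CH:9]=[CH2:1]` is an open chain. There N7 is bonded to C3, and C9 and C1 share a terminal double bond.

Which bonds have to change between the two drawings? C3-C1 breaks. N7-C9 breaks, and the small ring is gone. N7-C3 forms. C9-C1 rises to a double bond. The four reacting atoms C3, C1, C9 and N7 make up a ring of four atoms at the transition state, and the acetyl group is found on carbon on one side and on nitrogen on the other.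

What would one expect from the structures alone? The forecaster reasoned that the lone pair on nitrogen would have to reach the carbonyl carbon inside a cramped four-membered arrangement with poor overlap. It reasoned that the barrier should therefore be high although the product should be the better side in energy. The forecaster thought the ring bond between nitrogen and carbon to be the weak one of the two breaking bonds. It reasoned that stretching this bond would feed the new double bond and would steady the negative character on C1 as the acetyl group leaves. The forecaster concluded that N7-C9 should be stretched beyond C3-C1, and that N7-C9 should also be the further along of the two in bond order.

How long are the three bonds at the saddle point? The calculation gives 1.87 Å for C3-C1 and 1.80 Å for N7-C9 and 1.61 Å for N7-C3 at the transition state. On the carbon-carbon bond: the forecast of 2.05 Å for C3-C1 was 0.18 Å too long. On the ring bond: the forecast of 2.15 Å for N7-C9 was 0.35 Å too long.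

A length alone does not tell how much of a bond is there, and a second measure is needed. For that measure, charges are IAO charges and bond orders are Wiberg bond orders in the IAO basis, at B3LYP-D3(BJ)/def2-SVP on the data set's geometries. For the two breaking bonds the calculation gives a C3-C1 bond order of 0.56 at the transition state and an N7-C9 bond order of 0.53. On these two bonds: the blind forecast that N7-C9 would be further along than C3-C1 at the transition state stays open: the calculation does not settle it. What of the new bond to nitrogen? The calculation gives an N7-C3 bond order of 0.73 at the transition state, and at the transition state, N7-C3 is further along than C3-C1. The bond between C9 and C1 shows a C9-C1 bond order of 1.23 at the transition state. Which side does the saddle point look like? By the calculation, the three forming and breaking bonds have made 50% of their change in bond order on average, and the saddle point is central.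

Where does the charge sit on the migrating carbon and on the carbon it leaves? The calculation finds C3 with a charge of 0.41 e at the transition state and C1 with a charge of -0.39 e.

Only now the question of height, and it needs a convention. Here energies are given in electronic energy at B3LYP-D3/TZVP in the gas phase, unless something else is named, and a barrier is counted from the reactant as the data set optimised it on its own. Bond orders and charges are ours, at B3LYP-D3(BJ)/def2-SVP on the geometries of the RGD1 data set; the energies are that set's own, at B3LYP-D3/TZVP; the set assigned the saddle point to this reaction with a trained classifier, and it reports no path followed from it at a DFT level. The data set lists this step in the opposite direction: the side told here as the reactant is the one that it lists as the product, and the barrier told here is counted from the data set's own energies of the saddle point and of that side. The climb comes out of the calculation as a 49.9 kcal/mol barrier in electronic energy at B3LYP-D3/TZVP in the gas phase (above the reactant as the data set optimised it on its own). On the height: the blind forecast of 52.0 kcal/mol for the barrier in electronic energy at B3LYP-D3/TZVP in the gas phase (above the reactant as the data set optimised it on its own) was 2.1 kcal/mol too high. How do the two sides compare? The calculation gives a -26.7 kcal/mol reaction energy in electronic energy at B3LYP-D3/TZVP in the gas phase (between the molecules of the two sides, each as the data set optimised it on its own). For the way back, the calculation gives a 76.6 kcal/mol reverse barrier in electronic energy at B3LYP-D3/TZVP in the gas phase (above the product as the data set optimised it on its own).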